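In the drawn step `c1(ccc(c(O)c1)O)/C=C/C[C@@]1([C@]2(O[CH2:7][C@H:4]([O:5][C:1](C)=[O:6])[C@H]2OC1=O)O)O>>[OH:6][C:1](C)=[O:5].C1(O[C@H]2[C@@](O[CH:7]=[CH:4]2)(O)[C@]1(C/C=C/c1cc(c(O)cc1)O)O)=O`, the acetate sits on C4: O5 ties C4 to C1, and C1 carries the carbonyl oxygen O6 and a methyl group. C7 is the ring neighbour of C4, and it bears H7 and the ring oxygen. On its other side, C4 is joined to the ring carbon that carries the lactone oxygen.

In kind, the step is a loss of acetic acid from an acetate. One bond forms, O6-H7, and two break, O5-C4 and C7-H7. C1-O6 turns into a single bond, C1-O5 rises to a double bond, and C4-C7 turns into a double bond.

What would one expect from these structures? The forecaster reasoned that O5-C4 would stretch ahead of the proton transfer. It pictured positive charge gathering on C4 and negative charge on the acetate. The forecaster reasoned that the electron-withdrawing neighbours of C4 would destabilise that positive charge and raise the barrier slightly. The ring oxygen on C7 should help as the double bond develops, and it should weaken C7-H7 somewhat. The forecaster expected conjugation with that oxygen to stabilise the product. The forecaster judged that these influences would partly cancel. It expected the transition state to show H7 about equally shared between C7 and O6.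

Now the geometry. For scale, the calculation returns O5-C4 at 1.44 Å at the reactant end of the path and C7-H7 at 1.09 Å at the path's reactant end. The saddle point shows O6-H7 of length 1.24 Å and O5-C4 at 1.93 Å and C7-H7 at 1.37 Å. Concerning the breaking carbon-oxygen bond, the guess of 2.15 Å for O5-C4 came out 0.22 Å too long. The guess of 1.28 Å for C7-H7 came out 0.09 Å too short. On the product side, the computed structure shows an O6-H7 distance of 0.98 Å at the product end of the path.

How far has each bond changed? GFN2-xTB supplied the Wiberg bond orders. The calculation counts a bond order of 0.43 for O6-H7 at the saddle point, a bond order of 0.36 for O5-C4 and a bond order of 0.39 for C7-H7. Around the acetate carbon, and between C4 and C7, come a bond order of 1.40 for C1-O6, a bond order of 1.47 for C1-O5 and a bond order of 1.38 for C4-C7.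

How high is the climb? The measure is gas-phase electronic energy, from the starting minimum. Both energies and geometries were computed with OrbMol v2 (a neural network potential). The potential mimics ωB97M-V in def2-TZVPD. The electronic energies were corrected by a small network trained on related steps at the potential's target DFT level. This step has an activation barrier of 54.5 kcal/mol. The blind forecast of 47.0 kcal/mol for the barrier proved 7.5 kcal/mol too low. The balance of the step is a 6.4 kcal/mol reaction energy between the minima at either end, with the products still together as one complex. The path started from one starting conformer. Electronic energies include no zero-point energy, and a hydrogen moves in this step. Not drawn is a hydrogen bond at the start, from a hydroxyl hydrogen to O6. Not drawn is a hydrogen bond at the end, from the former H7 to a hydroxyl oxygen.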